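`C[C:6](C)=[C:1]=O.C[C:4]#[C:7]C(F)F`

Two methyl groups sit on C6 of the ketene and the oxygen sits on its neighbour C1, while the alkyne carries a methyl group on C4 and a difluoromethyl group on C7: `C[C:6](C)=[C:1]=O.C[C:4]#[C:7]C(F)F>>C[C:6]1(C)[C:1](=O)[C:4](C)=[C:7]1C(F)F`. Two bonds form, C1-C4 and C6-C7. C6-C1 drops to a single bond, and C4-C7 goes from a triple to a double bond as drawn. The drawn product holds a four-membered ring with a carbonyl group and one carbon-carbon double bond. The step drawn here, read from left to right, is a [2+2] cycloaddition of a ketene with an alkyne to a cyclobutenone.

The forecaster reasoned that the carbonyl carbon C1 would be strongly electrophilic and would be approached first by the alkyne. C6 should be shielded by its two methyl groups, and its bond to C7 should develop only once C1-C4 was established. The forecaster pictured a path in two stages, with C1-C4 forming first and the ring then closing at C6-C7. The forecaster judged that the transition state would be central, with C1-C4 shortened and C6-C7 still long. The forecaster argued that the difluoromethyl group would make the alkyne a weaker nucleophile. An alkyne should also lose pi stabilization and have to bend, and these costs should push the barrier up.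

What follows is electronic energy at B3LYP-D3(BJ)/def2-SVP in the gas phase wherever nothing else is named, with each barrier counted from the complex of the two partners. Throughout, by bond order is meant the Wiberg bond order in the IAO basis. Where along the path does the transition state lie? The transition state comes at 22% of the stretch of the path in which the bonds change. Attention goes to C1-C4 and C6-C7: at 22% of the stretch of the path in which the bonds change the electronic energy at B3LYP-D3(BJ)/def2-SVP in the gas phase is 29.6 kcal/mol above the complex of the two partners, with C6-C7 at 2.72 Å (bond order 0.18), C1-C4 at 1.72 Å (0.57). At the transition state, C1-C4 is further along than C6-C7. The blind forecast that the transition state would be central does not hold: the two forming bonds have made 38% of their change in bond order at the transition state, on average: by that measure (under 40% early, over 60% late) it is early; where it lies on the way, in per cent of the stretch, is another measure.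

How high is the climb to this transition state? The calculation puts it at a barrier in electronic energy above the complex of the two partners at ωB97M-V/def2-TZVP//B3LYP-D3(BJ)/def2-SVP in the gas phase that comes to 33.8 kcal/mol. The geometry's own treatment yields a barrier in electronic energy above the complex of the two partners at B3LYP-D3(BJ)/def2-SVP in the gas phase that comes to 29.6 kcal/mol. The blind forecast of 29.0 kcal/mol for the barrier in electronic energy above the complex of the two partners at B3LYP-D3(BJ)/def2-SVP in the gas phase came out 0.6 kcal/mol too low, which counts as a hit.

Do the two new bonds change together or one after the other? The blind forecast that C1-C4 would change before C6-C7 along the path holds: along the path C1-C4 changes before C6-C7. In terms of the stretch itself, C1-C4 is half changed at 20% of the stretch of the path in which the bonds change, and C6-C7 is half changed at 58% of that stretch. As to the shape of the path, the blind forecast that the path would run in two stages does not hold: the path has a single stage.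

The bond to look at next is C6-C7: at 76% of the stretch of the path in which the bonds change the electronic energy at B3LYP-D3(BJ)/def2-SVP in the gas phase is 11.4 kcal/mol above the complex of the two partners, with C6-C7 at 2.00 Å (bond order 0.69), C1-C4 at 1.51 Å (0.92). At 76% of that stretch the path is not yet at its end: the energy there lies 52.7 kcal/mol above the minimum at the product end of the path. The step has a -41.3 kcal/mol reaction energy in electronic energy between the minima at the two ends of the path at B3LYP-D3(BJ)/def2-SVP in the gas phase.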